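`C[N:1](C)C.C1CC1[CH2:3][Br:9]`

N1 carries three methyl groups and is neutral as drawn. C3 is a methylene carbon that bears Br9 and a cyclopropyl group. The cyclopropyl group is a ring of three carbon atoms, and it joins the methylene carbon through one of them.

The step as drawn is `C[N:1](C)C.C1CC1[CH2:3][Br:9]>>C[N+:1](C)(C)[CH2:3]C1CC1.[Br-:9]`. The step drawn here, read from left to right, is a Menshutkin reaction (an amine with an alkyl halide). On the right of the arrow N1 has four carbon neighbours and a formal positive charge, and Br9 stands alone as a bromide anion. N1-C3 forms and C3-Br9 breaks, in the same step.

From these structures one would expect N1 to attack C3 from the side opposite Br9. The forecaster reasoned that no stable intermediate would lie on the way, so the path should run in one stage. The forecaster judged that a primary bromide should face an ordinary barrier for attack by an amine, and it thought the neighbouring ring might lower that barrier slightly. The forecaster argued that the step would create ions, so the transition state should be late. In the forecaster's view the leaving bond would lengthen ahead of the new one, so C3-Br9 should change before N1-C3.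

How are the energies and the bonds along the path counted? Barriers are counted from the complex of the two partners; unless something else is named they are given in electronic energy, in a conductor-like polarizable continuum model of acetonitrile, at B3LYP-D3(BJ)/ma-def2-SVP (with p functions on hydrogen); the geometries were optimised in that medium too. By bond order is meant the Wiberg bond order in the IAO basis, by charge the IAO charge.

Where does the transition state lie? The transition state lies at 36% of the stretch of the path in which the bonds change. The two bonds to look at there are N1-C3 and C3-Br9: at 36% of the stretch of the path in which the bonds change the electronic energy at B3LYP-D3(BJ)/ma-def2-SVP (with p functions on hydrogen) in a conductor-like polarizable continuum model of acetonitrile is 8.6 kcal/mol above the complex of the two partners, with N1-C3 at 2.48 Å (bond order 0.19), C3-Br9 at 2.49 Å (0.48).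

How high is the barrier? With a second functional on the same geometries, the calculation gives a 14.2 kcal/mol barrier in electronic energy above the complex of the two partners at ωB97M-V/def2-TZVP//B3LYP-D3(BJ)/ma-def2-SVP (with p functions on hydrogen) in a conductor-like polarizable continuum model of acetonitrile. The path itself has an 8.6 kcal/mol barrier in electronic energy above the complex of the two partners at B3LYP-D3(BJ)/ma-def2-SVP (with p functions on hydrogen) in a conductor-like polarizable continuum model of acetonitrile. The blind forecast of 22.0 kcal/mol for the barrier in electronic energy above the complex of the two partners at B3LYP-D3(BJ)/ma-def2-SVP (with p functions on hydrogen) in a conductor-like polarizable continuum model of acetonitrile was 13.4 kcal/mol too high.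

What of the position of the saddle point on the way? The blind forecast that the transition state would be late does not hold: the two forming and breaking bonds have made 34% of their change in bond order at the transition state, on average: by that measure (under 40% early, over 60% late) it is early; where it lies on the way, in per cent of the stretch, is another measure.

As to the sequence, the blind forecast that C3-Br9 would change before N1-C3 along the path has the numbers leaning in its favour: the bond orders at the transition state put C3-Br9 ahead, though the lead is not wide enough on every measure for a firm call.

And the course of the path as a whole? The forecast that the path would run in one stage holds: along the path the bonds change in one stage.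

The same two bonds, N1-C3 and C3-Br9, come up once more on the far side of the saddle point: at 75% of the stretch of the path in which the bonds change the electronic energy at B3LYP-D3(BJ)/ma-def2-SVP (with p functions on hydrogen) in a conductor-like polarizable continuum model of acetonitrile is 1.5 kcal/mol below the complex of the two partners, with N1-C3 at 1.98 Å (bond order 0.61), C3-Br9 at 2.90 Å (0.10).

At 75% of that stretch the path is not yet at its end: the energy there lies 27.7 kcal/mol above the minimum at the product end of the path. The calculation gives a -29.2 kcal/mol reaction energy in electronic energy between the minima at the two ends of the path at B3LYP-D3(BJ)/ma-def2-SVP (with p functions on hydrogen) in a conductor-like polarizable continuum model of acetonitrile.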